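Start with what is drawn. The reactant `C=[C:8]([C:2]#N)[N:9]=[C:5]=O` has one central alkene carbon, C8, that carries three things: a terminal methylene end, a cyano group attached through C2, and the nitrogen N9 of an isocyanate group. N9 is doubly bonded to C5, and C5 is doubly bonded to oxygen. In the product `C=[C:8]=[N:9][C:5](=O)[C:2]#N` the cyano group sits on the carbonyl carbon C5. The methylene end, C8 and N9 are now drawn as two cumulated double bonds. So the cyano group has to travel across the nitrogen. C8-C2 breaks. C5-C2 forms. C8-N9 rises to a double bond, and N9-C5 drops to a single bond. The reacting atoms C8, N9, C5 and C2 form a ring of four atoms at the transition state.

What would one expect from these structures alone? The forecaster reasoned that C5 would take up the migrating cyano group willingly, because it sits between a nitrogen and an oxygen. It thought that the lone pair on N9 would help to release C2 from C8. On the other side of the ledger, the forecaster argued that the bridging carbon C2 would be poorly bonded to both ends at once, so that the shift should still cost a good deal of energy. Because it pictured a willing receiving carbon and an assisted departure, the forecaster expected the forming and the breaking bond to change together. It also expected a transition state midway along the path, and a single stage with no plateau in between.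

Now to the calculation, with two conventions to settle at the outset. For the energies, the level is B3LYP-D3(BJ)/def2-SVP in the gas phase and the energies are given in electronic energy, unless something else is named; a barrier is counted from the minimum at the reactant end of the path. For the bonds, by bond order is meant the Wiberg bond order in the IAO basis, by charge the IAO charge.

Follow the cyano carbon C2 from the reactant end, watching its distance to the old partner C8 and to the new partner C5. At the start of the stretch, 3% into the stretch of the path in which the bonds change, the electronic energy at B3LYP-D3(BJ)/def2-SVP in the gas phase stands at 33.4 kcal/mol above the minimum at the reactant end of the path; C5-C2 is 2.15 Å long (bond order 0.07), C8-C2 is 1.55 Å long (1.00).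

The next place to look is the top of the path, where C2 bridges both carbons. The climb comes out as a barrier of 83.4 kcal/mol in electronic energy above the minimum at the reactant end of the path at B3LYP-D3(BJ)/def2-SVP in the gas phase. A second functional on the same geometries yields a barrier of 83.4 kcal/mol in electronic energy above the minimum at the reactant end of the path at ωB97M-V/def2-TZVP//B3LYP-D3(BJ)/def2-SVP in the gas phase. On the height, the blind forecast of 35.0 kcal/mol for the barrier in electronic energy above the minimum at the reactant end of the path at B3LYP-D3(BJ)/def2-SVP in the gas phase came out 48.4 kcal/mol too low.

Where on the path does this summit stand? The blind forecast that the transition state would be central holds: judged by how far the bond changes have come, the transition state is central.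

Past the summit, look at the same two distances again on the way to the product. There, 72% into the stretch of the path in which the bonds change, the electronic energy at B3LYP-D3(BJ)/def2-SVP in the gas phase stands at 71.7 kcal/mol above the minimum at the reactant end of the path; C5-C2 is 1.67 Å long (bond order 0.78), C8-C2 is 2.02 Å long (0.19).

Two questions on the course of the shift remain. As for the sequence of the two bonds to C2, the blind forecast that the two bonds would change together along the path is left without a verdict here. Concerning the shape of the path as a whole: the forecast that the path would run in one stage holds: along the path the bonds change in one stage.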